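In `C/[CH:9]=[CH:3]\OC(F)(F)F.N#Cc1cccc([C:4](=[O:7])[O:2][OH:6])c1>>C[C@@H:9]1[C@H:3](OC(F)(F)F)[O:6]1.N#Cc1cccc([C:4]([OH:7])=[O:2])c1`, the bonds C9-O6, C3-O6 and H6-O7 have to be made, while O6-H6 and O6-O2 have to be broken. As drawn, from left to right, this step is an epoxidation of an alkene by a peracid (the Prilezhaev reaction). The peracid `N#Cc1cccc([C:4](=[O:7])[O:2][OH:6])c1` carries H6 on its terminal oxygen, O6, and C4 bears both O7 and O2. In the alkene `C/[CH:9]=[CH:3]\OC(F)(F)F`, C9 bears the methyl group and C3 the trifluoromethoxy group. O6 ends up bonded to both C9 and C3, and H6 ends up on O7. C9-C3 drops to a single bond, C4-O7 drops to a single bond, and O2-C4 rises to a double bond. The product `C[C@H]1O[C@H]1OC(F)(F)F` contains a three-membered ring, and the peracid has become the carboxylic acid `N#Cc1cccc(C(=O)O)c1`.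

What is the height of the saddle point between these two ends? Does that figure change with the kind of energy quoted? Does it change with the place from which the count starts?

An answer needs a convention: unless something else is named, an energy here is an electronic energy at ωB97M-V/def2-TZVP on geometries from B3LYP-D3(BJ)/def2-SVP in the gas phase, and a barrier is counted from the separated molecules. On that convention, the calculation finds a barrier of 21.9 kcal/mol in electronic energy above the separated molecules at ωB97M-V/def2-TZVP//B3LYP-D3(BJ)/def2-SVP in the gas phase. Zero-point energy comes next, with a barrier of 21.7 kcal/mol in electronic energy with zero-point energy above the separated molecules at ωB97M-V/def2-TZVP//B3LYP-D3(BJ)/def2-SVP in the gas phase. The enthalpy of activation is the difference in enthalpy between the saddle point and its starting point, and it carries the vibrational and thermal terms that the bare electronic energy leaves out. This step has a barrier of 21.7 kcal/mol in enthalpy above the separated molecules at ωB97M-V/def2-TZVP//B3LYP-D3(BJ)/def2-SVP in the gas phase. The free energy then brings a barrier of 33.5 kcal/mol in free energy (harmonic, 1 atm) above the separated molecules at ωB97M-V/def2-TZVP//B3LYP-D3(BJ)/def2-SVP in the gas phase. A separate treatment of the low modes brings a barrier of 35.4 kcal/mol in free energy (low modes after Grimme, 1 atm) above the separated molecules at ωB97M-V/def2-TZVP//B3LYP-D3(BJ)/def2-SVP in the gas phase. A change of standard state leads to a barrier of 31.6 kcal/mol in free energy (harmonic, 1 M) above the separated molecules at ωB97M-V/def2-TZVP//B3LYP-D3(BJ)/def2-SVP in the gas phase. For the low-mode treatment, the same change leads to a barrier of 33.5 kcal/mol in free energy (low modes after Grimme, 1 M) above the separated molecules at ωB97M-V/def2-TZVP//B3LYP-D3(BJ)/def2-SVP in the gas phase.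

Up to here, every count has started at the separated molecules. What happens when the count begins at the complex that the two partners form? That count gives a barrier of 27.0 kcal/mol in electronic energy above the complex of the two partners at ωB97M-V/def2-TZVP//B3LYP-D3(BJ)/def2-SVP in the gas phase. The free-energy counterpart is a barrier of 28.2 kcal/mol in free energy (harmonic, 1 M) above the complex of the two partners at ωB97M-V/def2-TZVP//B3LYP-D3(BJ)/def2-SVP in the gas phase. The distance between the two zeros can also be stated directly: counted from the complex of the two partners the barrier in electronic energy at B3LYP-D3(BJ)/def2-SVP in the gas phase is 7.5 kcal/mol higher than counted from the separated molecules. Keep basis-set superposition in mind: with a double-zeta basis, partners that sit close use each other's basis functions, so the complex and the saddle point both come out a few kcal/mol too low relative to the separated molecules.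

The step leads to the epoxide and the acid. It has a reaction energy of -56.0 kcal/mol in electronic energy between the minima at the two ends of the path at B3LYP-D3(BJ)/def2-SVP in the gas phase. It also has a reaction energy of -56.9 kcal/mol in electronic energy between the minima at the two ends of the path at ωB97M-V/def2-TZVP//B3LYP-D3(BJ)/def2-SVP in the gas phase.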